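Notes to self, reading the drawing for the groups on and next to the reacting atoms: `COC(=O)[N-:8][N+:5](C)=[CH2:4].CS[C:9]#[C:1]C>>COC(=O)[N:8]1[N:5](C)[CH2:4][C:1](C)=[C:9]1SC`. As drawn, from left to right, this step is a 1,3-dipolar cycloaddition of an azomethine imine to an alkyne. In the azomethine imine, C4 is a methylene end, double-bonded to N5. N5 carries the formal positive charge and a methyl group. N8, bonded to N5, carries the formal negative charge and a methoxycarbonyl group, attached through its carbonyl carbon. In the alkyne, C1 and C9 share the triple bond; C1 carries a methyl group, and C9 carries a methylthio group, attached through sulfur. The right-hand side is one neutral molecule, a five-membered ring of N8, N5, C4, C1 and C9, with no formal charge on either nitrogen. No bond breaks outright, and no atom leaves its partner. Two bonds form: the new bond C4-C1 links the methylene end to the methyl-bearing alkyne carbon, and the new bond N8-C9 links the negatively charged nitrogen to the sulfur-bearing alkyne carbon. C4-N5 drops to a single bond. C1-C9, a triple bond on the left, is the ring's double bond on the right.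

The geometries come from B3LYP-D3(BJ)/def2-SVP and stay the same at both levels; by reaction energy is meant the difference between the separate, relaxed molecules of the two sides; all energies are electronic energies in the gas phase. The reaction energy of this step is -61.4 kcal/mol at B3LYP-D3(BJ)/def2-SVP, -59.6 kcal/mol at ωB97M-V/def2-TZVP; that is a shift of +1.8 kcal/mol. In this class, with 137 steps counted, the median shift is +1.7 kcal/mol, with eight of ten between +0.7 kcal/mol and +2.8 kcal/mol; this step, one of those counted, lies inside that span. On a further step of the class, the class's rule gives its reaction energy at ωB97M-V/def2-TZVP as the one at B3LYP-D3(BJ)/def2-SVP plus 1.7 kcal/mol, allowing 1.1 kcal/mol (how far the span above reaches from its median); it is the shift's spread that the margin measures: how near either level comes to the true value is another matter. On this step: -61.4 kcal/mol plus 1.7 kcal/mol gives -59.7 kcal/mol, against -59.6 kcal/mol at ωB97M-V/def2-TZVP; the difference, 0.1 kcal/mol, is inside the margin.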